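What the forecaster could see was a drawing: the two sides of one reaction, the bonds that change, the level and the medium. What it could not see was any number from the calculation.

The reaction, with its reacting atoms labelled, is `COC(OC)[c:6]1[n:2][n:9][n:5](-c2ccccc2)[n:3]1>>COC(OC)[C:6]#[N+:3][N-:5]c1ccccc1.[N:2]#[N:9]`.

As drawn, from left to right, this step is a loss of dinitrogen from a 2,5-disubstituted tetrazole to a nitrile imine.

What does the drawing hold? The ring has five atoms, in the order C6, N2, N9, N5, N3, and it closes from N3 back to C6. A phenyl group is bonded to N5 and a dimethoxymethyl group to C6. Two bonds break, C6-N2 and N5-N9, and none forms. N2 and N9 leave as dinitrogen, drawn with a triple bond. The remaining chain runs from the dimethoxymethyl group through C6 and N3 to N5 and its phenyl group. It is drawn with a triple bond between C6 and N3, a formal positive charge on N3 and a formal negative charge on N5. The two methoxy groups and the phenyl ring take no part in the drawn change.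

How high should the climb be? The forecaster reasoned that the great stability of dinitrogen would be set against the loss of the ring and the creation of a reactive dipole. It concluded that the barrier should be high.

Which ring bond should give way more? The forecaster reasoned, mistakenly, that carbon-nitrogen ring bonds would be weaker than nitrogen-nitrogen ring bonds, when in fact the nitrogen-nitrogen bonds are generally the weaker. It expected the carbon end to take on triple-bond character most readily. The forecaster concluded that C6-N2 should be the more advanced cleavage and that N5-N9 should lag.

Where on the path should the saddle point sit? The forecaster pictured the ring bonds elongated and dinitrogen not yet complete at that point. It concluded that the transition state should lie midway between reactant and products.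

Now for the energies of the step. The level is ωB97M-V/def2-TZVP//B3LYP-D3(BJ)/def2-SVP in the gas phase and the energies are given in free energy (harmonic, 1 M), unless something else is named; a barrier is counted from the reactant at its lowest located minimum. The two ends of the step are separated by an 8.3 kcal/mol reaction energy in free energy (harmonic, 1 M) between the separate, relaxed molecules of the two sides at ωB97M-V/def2-TZVP//B3LYP-D3(BJ)/def2-SVP in the gas phase. Between them the path has to cross a barrier in free energy (harmonic, 1 M) above the reactant at its lowest located minimum at ωB97M-V/def2-TZVP//B3LYP-D3(BJ)/def2-SVP in the gas phase that comes to 42.6 kcal/mol. The blind forecast of 38.0 kcal/mol for the barrier in free energy (harmonic, 1 M) above the reactant at its lowest located minimum at ωB97M-V/def2-TZVP//B3LYP-D3(BJ)/def2-SVP in the gas phase came out 4.6 kcal/mol too low.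

Next comes the ring bond on the carbon side. The computed path has C6-N2 measuring 1.36 Å at the reactant end of the path and C6-N2 measuring 1.76 Å at the transition state. The forecast of 2.05 Å for C6-N2 came out 0.29 Å too long.

The other ring bond to follow joins the nitrogen that keeps the phenyl group to the nitrogen that departs. Here the optimised structures show N5-N9 measuring 1.33 Å at the reactant end of the path and N5-N9 measuring 2.25 Å at the transition state. The forecast of 1.80 Å for N5-N9 came out 0.45 Å too short.

How is the charge spread over the reacting atoms? The charges are IAO charges and the bond orders are of Wiberg's kind, in the IAO basis, at B3LYP-D3(BJ)/def2-SVP. The nitrogen that bears the phenyl group carries 0.16 e on N5 at the reactant end of the path and then -0.18 e on N5 at the transition state. On the carbon of the ring the calculation places 0.16 e on C6 at the reactant end of the path and then 0.08 e on C6 at the transition state. One departing nitrogen has -0.20 e on N2 at the reactant end of the path and then -0.03 e on N2 at the transition state. The other has -0.10 e on N9 at the reactant end of the path and then -0.03 e on N9 at the transition state.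

How far have the bonds come at the saddle point? The two breaking bonds show a bond order of 0.54 for C6-N2 and a bond order of 0.28 for N5-N9. The bonds that remain on the two fragments show a bond order of 1.87 for C6-N3 and a bond order of 2.54 for N9-N2. As for progress along each breaking bond, C6-N2 stands at 60% of its change in bond order, and N5-N9 stands at 79% of its change in bond order. The forecast that C6-N2 would be the more advanced cleavage does not hold. The two breaking bonds have made 69% of their change in bond order on average. On the course of events, the path has a single stage, and along the path N5-N9 changes before C6-N2. The blind forecast that the transition state would be central does not hold: this is a late transition state.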